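In `C[C:5](C)=[N:3]C#N.[CH4:8]>>C[C:5](C)([NH:3]C#N)[CH3:8]`, two atoms of the first molecule, C5 and N3, are joined by a double bond. C5 bears two methyl groups. N3 bears a cyano group, attached through the cyano carbon. Neither C5 nor N3 carries a hydrogen in `C[C:5](C)=[N:3]C#N`, and the neighbours as drawn are the two methyl carbons and N3 for C5, and C5 and the cyano carbon for N3. The partner, `[CH4:8]`, is methane: C8 bears four hydrogens, and H8 is one of them. Both molecules are neutral as drawn.

A carbon-carbon bond forms, a hydrogen-nitrogen bond forms, a carbon-hydrogen bond breaks and a carbon-nitrogen double bond becomes a single bond: this pattern the step shares with the other members of its class, steps that start from two molecules, all from a public data set, all recomputed at one level. In the steps of one class the same bonds change and the same ones share an atom; the members have at most 10 non-hydrogen atoms.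

Which atoms find new partners here? C5-C8 forms, between the carbon of the double bond and the carbon of methane. N3-H8 forms, between the nitrogen of that double bond and a hydrogen of methane. C8-H8 breaks. C5-N3 drops to a single bond.

What shape do the reacting atoms take at the saddle point? C5, N3, H8 and C8 form a ring of four atoms there.

What is new in the product, `C[C:5](C)([CH3:8])[NH:3]C#N`? C5 now bears three methyl groups, C8 being the carbon of the new one, and N3 now bears the former H8 as well as the cyano group.

Measured from the separated molecules, the two barriers share one level, B3LYP-D3(BJ)/def2-SVP, which also gave geometries and harmonic frequencies; each gas counts as ideal, 1 atm, 298.15 K; in this class two molecules meet at the saddle point. A Gibbs free energy of activation adds to the electronic barrier the changes in zero-point energy, thermal enthalpy and, times minus the temperature, entropy. In free energy the barrier of this step reads 86.3 kcal/mol, in electronic energy 76.8 kcal/mol: they differ by the correction, +9.5 kcal/mol. The entropy term alone comes to +11.3 kcal/mol: at the saddle point two molecules move as one unit, and free motion has turned into vibration. +9.0 kcal/mol is the median correction over 75 of the class's steps, and +7.4 kcal/mol to +11.2 kcal/mol holds four in five of them; the step told here lies inside that range. An estimate for a further step of the class: its electronic barrier and 9.0 kcal/mol on top, give or take 2.2 kcal/mol; at least four counted steps in five bear that out. This step's own sum, 85.8 kcal/mol, misses the computed 86.3 kcal/mol by 0.5 kcal/mol: inside the margin.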